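`[CH:4]#[CH:1].C[Si](C)(C)C[S:2][OH:8]>>C[Si](C)(C)C[S@@:2]([CH:1]=[CH2:4])=[O:8]`

`[CH:4]#[CH:1].c1cncc([S:2][OH:8])c1>>c1cncc([S@:2]([CH:1]=[CH2:4])=[O:8])c1`

As drawn, from left to right, either reaction is a syn addition of a sulfenic acid to an alkyne over five centres, giving the vinyl sulfoxide.

The single change between the two structures is the group on S2. In the (trimethylsilyl)methyl member a methylene carbon links S2 to a silicon atom bearing three methyl groups. In the 3-pyridyl member S2 is bonded to a carbon of a six-membered ring that holds one nitrogen atom, with one ring carbon between the point of attachment and that nitrogen. The varied group therefore stands directly on S2, an atom that gains a bond in the reaction. In each sulfenic acid S2 is singly bonded to O8, and O8 carries H8. The partner in both reactions is acetylene, with C1 and C4 at the two ends of its triple bond. The same bonds change in both members: C1-S2 forms, C4-H8 forms and O8-H8 breaks. The carbon-carbon triple bond becomes a double bond, and the sulfur-oxygen link is drawn as a double bond in the product. Each product is a vinyl sulfoxide: S2 bears O8, the varied group and a vinyl group attached through C1, and C4 is the terminal carbon of that vinyl group, now carrying the former H8.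

No structure is optimised anew for the other kind of energy: geometries and harmonic frequencies are those of B3LYP-D3(BJ)/def2-SVP; the barriers are given at B3LYP-D3(BJ)/def2-SVP, in the gas phase, all of them; for either member a barrier is the height above the separated molecules; which barrier is the lower is said only for gaps over 1.0 kcal/mol; for the free energies every molecule counts as an ideal gas at 1 atm and 298.15 K; from two separated molecules a barrier in free energy also counts the free motion that is lost when the two move as one at the saddle point, which the electronic energy leaves out.

For the (trimethylsilyl)methyl member the barrier in electronic energy is 6.3 kcal/mol, for the 3-pyridyl member it is 8.1 kcal/mol: the (trimethylsilyl)methyl member has the lower barrier, by 1.8 kcal/mol.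

The barriers in free energy are 15.8 kcal/mol for the (trimethylsilyl)methyl member and 16.8 kcal/mol for the 3-pyridyl member: the two lie 1.0 kcal/mol apart, too close to call.

With the change of the kind of energy the (trimethylsilyl)methyl member's barrier moves by +9.5 kcal/mol and the 3-pyridyl member's by +8.7 kcal/mol; the 3-pyridyl member's barrier less the (trimethylsilyl)methyl member's makes a gap of +1.8 kcal/mol before the change and of +1.0 kcal/mol after, a move of 0.8 kcal/mol.

For the 274 pairs counted in this class, which 197 reactions make up, the sizes of the moves have these medians: 10.3 kcal/mol for a barrier, 0.3 kcal/mol for a gap; for eight of ten gaps the move is 0.7 kcal/mol or less; where the gap is called in electronic energy, in 119 pairs, the order holds in free energy in 101, turns in none and is too close to call in 18; this pair is one of those counted.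

When a further pair of the class is taken up, what the gap is in electronic energy serves as the estimate in free energy, and eight of ten stay within 0.7 kcal/mol of that; the barriers themselves move at least twice as far: 10.3 kcal/mol in the median against 0.3 kcal/mol; what is counted is what the change of the kind of energy does to a pair's gap, not the error of the harmonic treatment.

This pair's own move of the gap, 0.8 kcal/mol, lies beyond the 0.7 kcal/mol that covers eight cases of ten; the (trimethylsilyl)methyl member has the lower barrier in electronic energy; in free energy the two are too close to call.

How often such an estimate holds was counted on some computed cases of the class; for further cases it may hold less often.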